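Here is today's case, and keep your eye on the labels: `C[C@@:4]1([C:9](=O)c2c(F)c(F)c(F)c(F)c2F)[CH:8]=[CH:7][CH:2]=[CH:5]1>>C[C:4]1=[CH:5][CH:2]=[CH:7][C@H:8]1[C:9](=O)c1c(F)c(F)c(F)c(F)c1F`. What has to happen? C9-C4 breaks and C9-C8 forms. C9 is the carbonyl carbon, which carries a ring bearing five fluorine atoms. C8 is a direct neighbour of C4 in the five-membered carbon ring, so C9 moves over by one ring position. What about the methyl group? It stays on C4, and C8 keeps its hydrogen. The ring has to rearrange its bonds as well: C4-C5 rises to a double bond, C7-C2 rises to a double bond, C8-C7 drops to a single bond and C2-C5 drops to a single bond. The step drawn here, read from left to right, is a [1,5]-sigmatropic shift of an acyl group around a cyclopentadiene ring.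

Now you have two questions in front of you. How high is the barrier of this step? And when somebody quotes that barrier, where does the count begin, and what method stands behind it? Let us agree on our ground: barriers are counted from the reactant at its lowest located minimum; unless something else is named they are given in electronic energy, in the gas phase, at ωB97M-V/def2-TZVP//B3LYP-D3(BJ)/def2-SVP.

So what does the climb come to? The calculation arrives at a barrier of 20.2 kcal/mol in electronic energy above the reactant at its lowest located minimum at ωB97M-V/def2-TZVP//B3LYP-D3(BJ)/def2-SVP in the gas phase. Where else can you begin the count? You can begin at the minimum that lies at the reactant end of the path. There you find a barrier of 20.2 kcal/mol in electronic energy above the minimum at the reactant end of the path at ωB97M-V/def2-TZVP//B3LYP-D3(BJ)/def2-SVP in the gas phase.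

Next, hold the structures still and change only the method behind the energy. What does each method say? With the saddle point and the minima on both sides kept as optimised at B3LYP-D3(BJ)/def2-SVP, the barrier in electronic energy above the reactant at its lowest located minimum in the gas phase comes to 18.1 kcal/mol at B3LYP-D3(BJ)/def2-SVP, 18.7 kcal/mol at M06-2X/6-311+G(d,p), 15.5 kcal/mol at PBE0-D3(BJ)/def2-SVP, 19.6 kcal/mol at ωB97X-D/def2-TZVP and 20.2 kcal/mol at ωB97M-V/def2-TZVP. Now take the level that produced the geometries as your reference, and go through three of the others one at a time. Start here: going from B3LYP-D3(BJ)/def2-SVP to M06-2X/6-311+G(d,p)//B3LYP-D3(BJ)/def2-SVP, in electronic energy in the gas phase, moves the barrier, counted from the reactant at its lowest located minimum, by 0.6 kcal/mol, which counts as about the same. What about the next one? In this case, going from B3LYP-D3(BJ)/def2-SVP to PBE0-D3(BJ)/def2-SVP//B3LYP-D3(BJ)/def2-SVP, in electronic energy in the gas phase, lowers the barrier, counted from the reactant at its lowest located minimum, by 2.6 kcal/mol. And the third? Here, going from B3LYP-D3(BJ)/def2-SVP to ωB97X-D/def2-TZVP//B3LYP-D3(BJ)/def2-SVP, in electronic energy in the gas phase, raises the barrier, counted from the reactant at its lowest located minimum, by 1.5 kcal/mol.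

Where does the step lead? The step shows a reaction energy in electronic energy between the minima at the two ends of the path at B3LYP-D3(BJ)/def2-SVP in the gas phase that comes to -2.4 kcal/mol. The step has a reaction energy in electronic energy between the minima at the two ends of the path at ωB97M-V/def2-TZVP//B3LYP-D3(BJ)/def2-SVP in the gas phase that comes to -1.6 kcal/mol.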